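`Br[C:7]([CH:2]=[CH2:3])=[CH2:6].FC(F)(F)c1cccc(C[CH:1]=[O:8])c1`

A bromine sits on C7 of the diene `[CH2:3]=[CH:2][C:7](=[CH2:6])Br`, between C6 and C2, and the carbonyl carbon C1 of `O=CCc1cccc(C(F)(F)F)c1` carries a methylene group that bears the 3-(trifluoromethyl)phenyl ring. The reaction as drawn is `Br[C:7]([CH:2]=[CH2:3])=[CH2:6].FC(F)(F)c1cccc(C[CH:1]=[O:8])c1>>FC(F)(F)c1cccc(C[C@H:1]2[CH2:6][C:7](Br)=[CH:2][CH2:3][O:8]2)c1`. Here the bonds C6-C1 and C3-O8 form, and a ring of six atoms closes. C1-O8, C6-C7 and C2-C3 drop to single bonds, while C7-C2 rises to a double bond. In the second member the same diene meets `[O:8]=[CH:1]CF`, where a fluorine stands on that methylene carbon in place of the ring. The carbon that carries the varied group is next to C1 and takes part in no bond change.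

The forecaster reasoned that electron flow from the diene toward the carbonyl would drive the addition. It reasoned that a nearby fluorine should lower the carbonyl's acceptor orbital and ease formation of C6-C1. The forecaster thought the aryl ring would also pull, but that pull should be diluted by the extra carbon. The forecaster judged that the ring's attractive contact with the diene and the penalty of its presence there would roughly offset each other. The forecaster concluded that the fluoro member should have the lower barrier. Unless something else is named, an energy here is an electronic energy at ωB97M-V/def2-TZVP on geometries from B3LYP-D3(BJ)/def2-SVP in the gas phase and a barrier is counted from the separated molecules. The blind forecast that the fluoro member would have the lower barrier holds: the barrier in electronic energy above the separated molecules at ωB97M-V/def2-TZVP//B3LYP-D3(BJ)/def2-SVP in the gas phase for the 3-(trifluoromethyl)phenyl member, 23.2 kcal/mol, is higher than that for the fluoro member, 21.3 kcal/mol. Now the size of the gap. The blind forecast of 1.5 kcal/mol for the gap by which the fluoro member would lie below the other, both barriers taken in electronic energy above the separated molecules at ωB97M-V/def2-TZVP//B3LYP-D3(BJ)/def2-SVP in the gas phase, came out 0.4 kcal/mol too small, which counts as a hit. Stated from one member to the other, the barrier in electronic energy above the separated molecules at ωB97M-V/def2-TZVP//B3LYP-D3(BJ)/def2-SVP in the gas phase of the 3-(trifluoromethyl)phenyl member lies 1.9 kcal/mol above that of the fluoro member.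

The transition state of each member is endo, with a ring of six reacting atoms. The bond to ask about is C6-C1, whose carbon C1 stands next to the varied group; then comes C3-O8, at the oxygen of the same carbonyl. The charges are IAO charges and the bond orders are of Wiberg's kind, in the IAO basis, at B3LYP-D3(BJ)/def2-SVP. The two members are about the same in the mean share of their change in bond order that the two forming bonds have made, the charge on C6, the charge on C3, the charge on C1 and the charge on O8, all at the transition state. On how evenly the bonds C6-C1 and C3-O8 change, the synchronicity at the transition state of the fluoro member, 0.83, is smaller than that at the transition state of the 3-(trifluoromethyl)phenyl member, 0.89. For the place of the saddle point along the path, the transition state is central in both members. The step ends in the rings of `FC(F)(F)c1cccc(C[C@H]2CC(Br)=CCO2)c1` and `FC[C@@H]1CC(Br)=CCO1`, and the reaction energy in electronic energy between the separate, relaxed molecules of the two sides at ωB97M-V/def2-TZVP//B3LYP-D3(BJ)/def2-SVP in the gas phase for the fluoro member, -31.0 kcal/mol, and that for the 3-(trifluoromethyl)phenyl member, -30.2 kcal/mol, are about the same. One pair of barriers remains: the barrier in electronic energy above the separated molecules at B3LYP-D3(BJ)/def2-SVP in the gas phase for the 3-(trifluoromethyl)phenyl member, 16.9 kcal/mol, is higher than that for the fluoro member, 15.1 kcal/mol.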